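`O[O-:1].C[N+:7](C)(C)[CH2:8]c1ccc(F)cc1`

I start with what sits on the reacting atoms. C8 is a methylene carbon. It carries a benzene ring on one side, with a fluorine para to C8, and N7 on the other. N7 bears three methyl groups and a formal positive charge. O1 bears a formal negative charge and is bonded to a second oxygen, which carries the hydrogen. I write the step out so that I can see it: `O[O-:1].C[N+:7](C)(C)[CH2:8]c1ccc(F)cc1>>O[O:1][CH2:8]c1ccc(F)cc1.C[N:7](C)C`. As drawn, from left to right, this step is a bimolecular nucleophilic substitution at an onium salt by an anion. O1-C8 forms and C8-N7 breaks. One cation and one anion go in, and two neutral molecules come out. That is all I can read off the drawing, so now I turn to what one might expect.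

The forecaster reasoned that the neighbouring oxygen should make the anion a better nucleophile than its basicity alone would suggest. It reasoned that overlap with the ring should stabilise the transition state. The forecaster expected the neutral amine to be a good leaving group. It reasoned that the continuum should stabilise the separated ions strongly, and that the overall neutral transition state should be stabilised less. That should push the barrier from the separated species upward. For the far end of the step, the forecaster expected a heavy loss of solvation as the ions become neutrals. It reasoned that the new carbon-oxygen bond should be considerably stronger than the bond to the cationic nitrogen. The forecaster expected release of the quaternary centre and neutralisation to favour the products.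

Now I need a convention. Energies are given in electronic energy at ωB97M-V/def2-TZVP//B3LYP-D3(BJ)/ma-def2-SVP (with p functions on hydrogen) in a conductor-like polarizable continuum model of acetonitrile and a barrier is counted from the separated molecules, unless something else is named; the geometries were optimised in that medium too. I begin with the bare saddle point, where the calculation finds a barrier of 10.8 kcal/mol in electronic energy above the separated molecules at ωB97M-V/def2-TZVP//B3LYP-D3(BJ)/ma-def2-SVP (with p functions on hydrogen) in a conductor-like polarizable continuum model of acetonitrile. The blind forecast of 18.0 kcal/mol for the barrier in electronic energy above the separated molecules at ωB97M-V/def2-TZVP//B3LYP-D3(BJ)/ma-def2-SVP (with p functions on hydrogen) in a conductor-like polarizable continuum model of acetonitrile lies 7.2 kcal/mol over the calculated value.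

That is one number for this saddle point, so I go through the kinds of energy one at a time. Zero-point energy is my first correction. Going from electronic energy to electronic energy with zero-point energy at B3LYP-D3(BJ)/ma-def2-SVP (with p functions on hydrogen) in a conductor-like polarizable continuum model of acetonitrile lowers the barrier, counted from the separated molecules, by 1.2 kcal/mol. On the home footing, I now have a barrier of 9.6 kcal/mol in electronic energy with zero-point energy above the separated molecules at ωB97M-V/def2-TZVP//B3LYP-D3(BJ)/ma-def2-SVP (with p functions on hydrogen) in a conductor-like polarizable continuum model of acetonitrile. Thermal terms come next, and they give a barrier of 9.8 kcal/mol in enthalpy above the separated molecules at ωB97M-V/def2-TZVP//B3LYP-D3(BJ)/ma-def2-SVP (with p functions on hydrogen) in a conductor-like polarizable continuum model of acetonitrile. Then I move on to free energy, which brings a barrier of 19.4 kcal/mol in free energy (harmonic, 1 atm) above the separated molecules at ωB97M-V/def2-TZVP//B3LYP-D3(BJ)/ma-def2-SVP (with p functions on hydrogen) in a conductor-like polarizable continuum model of acetonitrile.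

The soft vibrations need a decision. The treatment of low modes after Grimme gives each vibration an entropy between that of a harmonic oscillator and that of a free rotor, the softer the vibration the closer to the rotor, while zero-point energy and enthalpy stay harmonic. Applying it, I get a barrier of 20.2 kcal/mol in free energy (low modes after Grimme, 1 atm) above the separated molecules at ωB97M-V/def2-TZVP//B3LYP-D3(BJ)/ma-def2-SVP (with p functions on hydrogen) in a conductor-like polarizable continuum model of acetonitrile.

The standard state is the remaining choice. The harmonic route then gives a barrier of 17.5 kcal/mol in free energy (harmonic, 1 M) above the separated molecules at ωB97M-V/def2-TZVP//B3LYP-D3(BJ)/ma-def2-SVP (with p functions on hydrogen) in a conductor-like polarizable continuum model of acetonitrile. The Grimme route gives a barrier of 18.3 kcal/mol in free energy (low modes after Grimme, 1 M) above the separated molecules at ωB97M-V/def2-TZVP//B3LYP-D3(BJ)/ma-def2-SVP (with p functions on hydrogen) in a conductor-like polarizable continuum model of acetonitrile.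

Now the zero of the count. A second start is open to me, and there the calculation has a barrier of 21.8 kcal/mol in electronic energy above the complex of the two partners at ωB97M-V/def2-TZVP//B3LYP-D3(BJ)/ma-def2-SVP (with p functions on hydrogen) in a conductor-like polarizable continuum model of acetonitrile. The same start in free energy yields a barrier of 20.3 kcal/mol in free energy (low modes after Grimme, 1 M) above the complex of the two partners at ωB97M-V/def2-TZVP//B3LYP-D3(BJ)/ma-def2-SVP (with p functions on hydrogen) in a conductor-like polarizable continuum model of acetonitrile.

How far apart do the two zeros lie? Counted from the complex of the two partners the barrier in electronic energy at B3LYP-D3(BJ)/ma-def2-SVP (with p functions on hydrogen) in a conductor-like polarizable continuum model of acetonitrile is 6.8 kcal/mol higher than counted from the separated molecules. The depth of the complex is no sharp number here: in a double-zeta basis close partners borrow each other's basis functions, and that lowers both the complex and the transition state by a few kcal/mol against the separated molecules.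

I move on to where the step leads. The step has a reaction energy that comes to -24.2 kcal/mol in electronic energy between the separate, relaxed molecules of the two sides at ωB97M-V/def2-TZVP//B3LYP-D3(BJ)/ma-def2-SVP (with p functions on hydrogen) in a conductor-like polarizable continuum model of acetonitrile. The blind forecast of -30.0 kcal/mol for the reaction energy in electronic energy between the separate, relaxed molecules of the two sides at ωB97M-V/def2-TZVP//B3LYP-D3(BJ)/ma-def2-SVP (with p functions on hydrogen) in a conductor-like polarizable continuum model of acetonitrile lies 5.8 kcal/mol under the calculated value. The path has a reaction energy that comes to -16.7 kcal/mol in electronic energy between the minima at the two ends of the path at ωB97M-V/def2-TZVP//B3LYP-D3(BJ)/ma-def2-SVP (with p functions on hydrogen) in a conductor-like polarizable continuum model of acetonitrile. I also note a reaction energy that comes to -13.1 kcal/mol in electronic energy between the minima at the two ends of the path at B3LYP-D3(BJ)/ma-def2-SVP (with p functions on hydrogen) in a conductor-like polarizable continuum model of acetonitrile.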